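`CC(C)(C)/[CH:6]=[CH:8]\[CH2:9][N:7]=[N+:1]=[N-:4]>>CC(C)(C)[C@H:6]([CH:8]=[CH2:9])[N:4]=[N+:1]=[N-:7]`

`CCO/[CH:6]=[CH:8]\[CH2:9][N:7]=[N+:1]=[N-:4]>>CCO[C@@H:6]([CH:8]=[CH2:9])[N:4]=[N+:1]=[N-:7]`

Read from left to right, both reactions drawn here are of one class: each is a [3,3]-sigmatropic shift of an allylic azide (Winstein rearrangement).

In both the tert-butyl member and the ethoxy member the same frame reacts: an azide chain of three nitrogens, N7, N1 and N4, stands through N7 on the methylene carbon C9; C9 is joined to C8, and C8 carries a double bond to C6. Each reactant is an open-chain allylic azide with one hydrogen on C8 and one on C6. In both reactions a new bond forms between the terminal nitrogen N4 and C6, and the bond between N7 and C9 breaks. Within the carbon chain, C8-C6 drops to a single bond and C9-C8 rises to a double bond. The one group that is changed stands on C6: a tert-butyl group, attached through its quaternary carbon, in the tert-butyl member, and an ethoxy group, attached through its oxygen, in the ethoxy member. It sits directly on an atom that gains a bond, and it stays on that atom. In each product C6 is a saturated carbon bearing a hydrogen, the azide through N4, the changed group and a vinyl group with C9 as its methylene end; N7 is now the outer end of the azide.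

Every barrier below is an electronic energy in the gas phase; a gap is called only where it is larger than 1.0 kcal/mol; both levels are asked on one set of geometries, optimised at B3LYP-D3(BJ)/def2-SVP; the two barriers have one kind of zero: the reactant at its lowest located minimum.

The tert-butyl member comes to a barrier of 24.3 kcal/mol at B3LYP-D3(BJ)/def2-SVP, the ethoxy member to one of 21.7 kcal/mol: the ethoxy member has the lower one, by 2.6 kcal/mol.

The barriers at B3LYP-D3(BJ)/def2-TZVP are 22.3 kcal/mol for the tert-butyl member and 19.2 kcal/mol for the ethoxy member: the two lie 3.1 kcal/mol apart, and the ethoxy member has the lower barrier.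

Going from B3LYP-D3(BJ)/def2-SVP to B3LYP-D3(BJ)/def2-TZVP, the barrier of the tert-butyl member moves by -2.0 kcal/mol, that of the ethoxy member by -2.5 kcal/mol; the gap between the two, counted as the ethoxy member's barrier less the tert-butyl member's, changes from -2.6 kcal/mol to -3.1 kcal/mol, by 0.5 kcal/mol.

For the 106 pairs counted in this class, which 82 reactions make up, by size, the median move is 2.3 kcal/mol for a barrier and 0.4 kcal/mol for a gap, and eight gaps of ten move by 0.9 kcal/mol or less; among the 92 pairs with a called gap at B3LYP-D3(BJ)/def2-SVP the order is the same at B3LYP-D3(BJ)/def2-TZVP for 86, the other way round for none and too close to call for 6; this pair is one of those counted.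

Where a further pair of the class comes in, the gap at B3LYP-D3(BJ)/def2-TZVP is usually found within 0.9 kcal/mol of the gap at B3LYP-D3(BJ)/def2-SVP; against a gap's 0.4 kcal/mol, a barrier's own median move is 2.3 kcal/mol: twice as much or more; these numbers leave aside how near either level comes to the truth.

This pair's own move of the gap, 0.5 kcal/mol, lies within the 0.9 kcal/mol of eight in ten; and the order stands: the lower barrier is the ethoxy member's at B3LYP-D3(BJ)/def2-SVP and at B3LYP-D3(BJ)/def2-TZVP.

How often such an estimate holds was counted on some computed cases of the class; for further cases it may hold less often.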